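`COCC[S:6]C.CCC[CH2:8][Cl:7]`

Look at what is drawn before anything else. S6 is a sulfur with two carbon groups on it: a methyl group and a two-carbon arm that ends in a methoxy group. C8 is the end carbon of a butyl chain, a methylene end, and it carries Cl7. Here is the step as drawn: `COCC[S:6]C.CCC[CH2:8][Cl:7]>>CCC[CH2:8][S@@+:6](C)CCOC.[Cl-:7]`. On the right, S6 carries three carbon groups and a positive charge, and Cl7 stands alone as chloride. As drawn, from left to right, this step is a bimolecular alkylation of a sulfide by an alkyl halide to a sulfonium salt. One bond forms, S6-C8, and one breaks, C8-Cl7.

What would you predict from these structures alone? The forecaster pictured S6 attacking C8 opposite Cl7 in a single smooth stage with one transition state. It reasoned that two neutral partners would separate into charges on the way to the products, and that this would push the transition state toward the product side. The forecaster expected a late transition state. It expected C8-Cl7 to change before S6-C8. From a neutral sulfur and a primary chloride the forecaster guessed a height for the barrier.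

Now you can turn to the calculation. For this text, energies are given in electronic energy at B3LYP-D3(BJ)/ma-def2-SVP (with p functions on hydrogen) in a conductor-like polarizable continuum model of acetonitrile, unless something else is named, and a barrier is counted from the complex of the two partners; the geometries were optimised in that medium too. Note also that bond orders are Wiberg bond orders in the IAO basis and charges are IAO charges.

Keep your eye on S6-C8 and C8-Cl7 along the path. In the calculation, 2% into the stretch of the path in which the bonds change, the electronic energy at B3LYP-D3(BJ)/ma-def2-SVP (with p functions on hydrogen) in a conductor-like polarizable continuum model of acetonitrile stands at 6.4 kcal/mol above the complex of the two partners; S6-C8 is 2.97 Å long (bond order 0.04), C8-Cl7 is 1.94 Å long (0.87).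

Where does the transition state lie? The transition state lies at 45% of the stretch of the path in which the bonds change.

And what is the character of that saddle point? The blind forecast that the transition state would be late does not hold: judged by how far the bond changes have come at the transition state, 46% on average (under 40% early, over 60% late), the transition state is central; the per cent of the stretch says where it lies on the way, which is another measure.

How high is it? The climb comes out as a barrier of 23.8 kcal/mol in electronic energy above the complex of the two partners at ωB97M-V/def2-TZVP//B3LYP-D3(BJ)/ma-def2-SVP (with p functions on hydrogen) in a conductor-like polarizable continuum model of acetonitrile. Beside it stands a barrier of 16.3 kcal/mol in electronic energy above the complex of the two partners at B3LYP-D3(BJ)/ma-def2-SVP (with p functions on hydrogen) in a conductor-like polarizable continuum model of acetonitrile. The blind forecast of 26.0 kcal/mol for the barrier in electronic energy above the complex of the two partners at B3LYP-D3(BJ)/ma-def2-SVP (with p functions on hydrogen) in a conductor-like polarizable continuum model of acetonitrile lies 9.7 kcal/mol over the calculated value.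

Do the two bonds change together or one after the other? S6-C8 is half changed at 56% of the stretch of the path in which the bonds change, and C8-Cl7 is half changed at 42% of that stretch. The sequence: the blind forecast that C8-Cl7 would change before S6-C8 along the path has the numbers leaning in its favour: they put C8-Cl7 ahead, though not by enough on every measure for a firm call. As for the profile, the forecast that the path would run in one stage holds: the path has a single stage.

Now return to the path and to S6-C8 and C8-Cl7. 98% into the stretch of the path in which the bonds change, the electronic energy at B3LYP-D3(BJ)/ma-def2-SVP (with p functions on hydrogen) in a conductor-like polarizable continuum model of acetonitrile stands at 0.6 kcal/mol above the complex of the two partners; S6-C8 is 1.99 Å long (bond order 0.88), C8-Cl7 is 2.93 Å long (0.04). The point at 98% of that stretch is not the path's end: its energy stands 10.3 kcal/mol above the minimum at the product end of the path. The calculation gives a reaction energy in electronic energy between the minima at the two ends of the path at B3LYP-D3(BJ)/ma-def2-SVP (with p functions on hydrogen) in a conductor-like polarizable continuum model of acetonitrile that comes to -9.7 kcal/mol.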